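Take the reaction as drawn, `CC(=O)[C:2]#[N+:9][S-:5].C/[N:7]=[CH:6]/CC(F)F>>CC(=O)[C:2]1=[N:9][S:5][C@@H:6](CC(F)F)[N:7]1C`, and look at what sits on the reacting atoms. C2 carries an acetyl group and is triply bonded to N9, which bears the formal positive charge. N9 holds S5, which bears the formal negative charge. In the other molecule, N7 carries a methyl group and is doubly bonded to C6, and C6 carries one hydrogen and a difluoroethyl chain. What must happen? C2-N7 forms, S5-C6 forms, and N7-C6 drops to a single bond. C2-N9 is drawn triple on the left and double on the right. The product carries a five-membered ring with one sulfur and two nitrogens in it.

As drawn, from left to right, this step is a 1,3-dipolar cycloaddition of a nitrile sulfide to an imine.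

So how high is the barrier of this step? And when somebody quotes you "the barrier", which number do they mean? One saddle point can be quoted as several numbers, all of them correct, so you need a convention before you start. In this lecture, energies are given in electronic energy at ωB97M-V/def2-TZVP//B3LYP-D3(BJ)/def2-SVP in the gas phase, unless something else is named, and a barrier is counted from the separated molecules. On that footing, the step has a barrier in electronic energy above the separated molecules at ωB97M-V/def2-TZVP//B3LYP-D3(BJ)/def2-SVP in the gas phase that comes to 1.7 kcal/mol. What if you start from the complex of the two partners? That same saddle point has a barrier in electronic energy above the complex of the two partners at ωB97M-V/def2-TZVP//B3LYP-D3(BJ)/def2-SVP in the gas phase that comes to 9.7 kcal/mol.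

Now walk through the kinds of energy, one at a time, beginning from the bare electronic energy you have just seen. What does zero-point energy do? Going from electronic energy to electronic energy with zero-point energy at B3LYP-D3(BJ)/def2-SVP in the gas phase raises the barrier, counted from the separated molecules, by 1.3 kcal/mol. Back at the reference level, the step then has a barrier in electronic energy with zero-point energy above the separated molecules at ωB97M-V/def2-TZVP//B3LYP-D3(BJ)/def2-SVP in the gas phase that comes to 3.0 kcal/mol.

And enthalpy? Going from electronic energy to enthalpy at B3LYP-D3(BJ)/def2-SVP in the gas phase moves the barrier, counted from the separated molecules, by 0.9 kcal/mol, which counts as about the same. The calculation places it at a barrier in enthalpy above the separated molecules at ωB97M-V/def2-TZVP//B3LYP-D3(BJ)/def2-SVP in the gas phase that comes to 2.6 kcal/mol.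

What about free energy? Here you meet a barrier in free energy (harmonic, 1 atm) above the separated molecules at ωB97M-V/def2-TZVP//B3LYP-D3(BJ)/def2-SVP in the gas phase that comes to 15.6 kcal/mol. Going from electronic energy to free energy (harmonic, 1 atm) at B3LYP-D3(BJ)/def2-SVP in the gas phase raises the barrier, counted from the separated molecules, by 13.9 kcal/mol.

The low modes come next. In the treatment after Grimme, each vibration's entropy lies between that of a harmonic oscillator and that of a free rotor, the softer the vibration the closer to the rotor, while zero-point energy and enthalpy stay harmonic. With that treatment the step has a barrier in free energy (low modes after Grimme, 1 atm) above the separated molecules at ωB97M-V/def2-TZVP//B3LYP-D3(BJ)/def2-SVP in the gas phase that comes to 16.7 kcal/mol.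

The standard state remains. For the harmonic treatment, the step has a barrier in free energy (harmonic, 1 M) above the separated molecules at ωB97M-V/def2-TZVP//B3LYP-D3(BJ)/def2-SVP in the gas phase that comes to 13.7 kcal/mol. With the low modes after Grimme, it has a barrier in free energy (low modes after Grimme, 1 M) above the separated molecules at ωB97M-V/def2-TZVP//B3LYP-D3(BJ)/def2-SVP in the gas phase that comes to 14.8 kcal/mol.

Where does the step lead? The path shows a -27.7 kcal/mol reaction energy in electronic energy between the minima at the two ends of the path at B3LYP-D3(BJ)/def2-SVP in the gas phase. The step ends with a -38.0 kcal/mol reaction energy in electronic energy between the minima at the two ends of the path at ωB97M-V/def2-TZVP//B3LYP-D3(BJ)/def2-SVP in the gas phase.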